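How high is the barrier of this step, and how far does the number differ from one level of theory to the next?

Let us start with the drawing, before any energy: `C/[CH:5]=[N+:3](/C)[O-:1].CCC(=O)[C:8](C)=[CH2:4]>>CCC(=O)[C@@:8]1(C)[C@@H:5](C)[N:3](C)[O:1][CH2:4]1`. In the first molecule, C5 carries a methyl group and a hydrogen and is doubly bonded to N3. N3 has a formal positive charge and carries a methyl group and O1, which has a formal negative charge. In the second molecule, C8 bears a methyl group and the propanoyl group, and C4 is a methylene end. On the right, two bonds form, C5-C8 and O1-C4, and O1, N3, C5, C8 and C4 stand in a five-membered ring. C5-N3 drops to a single bond, and so does C8-C4.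

As drawn, from left to right, this step is a 1,3-dipolar cycloaddition of a nitrone to an alkene.

The saddle point and the minima on both sides were optimised at B3LYP-D3(BJ)/def2-SVP, the geometry's own level, and every other level here is a single point on those geometries. At the saddle point the reacting atoms form a ring of five atoms, and the saddle's shape is exo, with the propanoyl carbonyl group s-trans to the reacting C8-C4 double bond.

So what is open? How high is the barrier at the geometry's own level? What does each other level give for it, and for the reaction energy? How large is each shift?

Unless something else is named, an energy here is an electronic energy at B3LYP-D3(BJ)/def2-SVP in the gas phase and a barrier is counted from the separated molecules. The step has a barrier of 11.1 kcal/mol above the separated molecules, in electronic energy at B3LYP-D3(BJ)/def2-SVP in the gas phase. It also comes with a reaction energy of -24.7 kcal/mol between the separate, relaxed molecules of the two sides, in electronic energy at B3LYP-D3(BJ)/def2-SVP in the gas phase.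

Now the single points, one level after another. The first of them yields a barrier of 21.6 kcal/mol above the separated molecules, in electronic energy at B3LYP/6-31G(d)//B3LYP-D3(BJ)/def2-SVP in the gas phase. Beside it stands a reaction energy of -15.5 kcal/mol between the separate, relaxed molecules of the two sides, in electronic energy at B3LYP/6-31G(d)//B3LYP-D3(BJ)/def2-SVP in the gas phase. In electronic energy in the gas phase, the change from B3LYP-D3(BJ)/def2-SVP to B3LYP/6-31G(d)//B3LYP-D3(BJ)/def2-SVP raises the barrier, counted from the separated molecules, by 10.5 kcal/mol.

Next we turn to another functional, with the basis set of the geometry's own level. The calculation gives a barrier of 9.9 kcal/mol above the separated molecules, in electronic energy at PBE0-D3(BJ)/def2-SVP//B3LYP-D3(BJ)/def2-SVP in the gas phase. For the whole step there is a reaction energy of -31.7 kcal/mol between the separate, relaxed molecules of the two sides, in electronic energy at PBE0-D3(BJ)/def2-SVP//B3LYP-D3(BJ)/def2-SVP in the gas phase. In electronic energy in the gas phase, the change from B3LYP-D3(BJ)/def2-SVP to PBE0-D3(BJ)/def2-SVP//B3LYP-D3(BJ)/def2-SVP lowers the barrier, counted from the separated molecules, by 1.2 kcal/mol.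

Three levels remain, with one functional across three basis sets, and we take the basis sets in turn. The first has a barrier of 13.0 kcal/mol above the separated molecules, in electronic energy at ωB97X-D/def2-SVP//B3LYP-D3(BJ)/def2-SVP in the gas phase, paired with a reaction energy of -31.7 kcal/mol between the separate, relaxed molecules of the two sides, in electronic energy at ωB97X-D/def2-SVP//B3LYP-D3(BJ)/def2-SVP in the gas phase. In electronic energy in the gas phase, the change from B3LYP-D3(BJ)/def2-SVP to ωB97X-D/def2-SVP//B3LYP-D3(BJ)/def2-SVP raises the barrier, counted from the separated molecules, by 1.9 kcal/mol.

The second basis set brings a barrier of 15.9 kcal/mol above the separated molecules, in electronic energy at ωB97X-D/6-311+G(d,p)//B3LYP-D3(BJ)/def2-SVP in the gas phase, paired with a reaction energy of -26.1 kcal/mol between the separate, relaxed molecules of the two sides, in electronic energy at ωB97X-D/6-311+G(d,p)//B3LYP-D3(BJ)/def2-SVP in the gas phase. In electronic energy in the gas phase, the change from B3LYP-D3(BJ)/def2-SVP to ωB97X-D/6-311+G(d,p)//B3LYP-D3(BJ)/def2-SVP raises the barrier, counted from the separated molecules, by 4.8 kcal/mol.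

The third brings a barrier of 17.9 kcal/mol above the separated molecules, in electronic energy at ωB97X-D/def2-TZVP//B3LYP-D3(BJ)/def2-SVP in the gas phase, paired with a reaction energy of -24.1 kcal/mol between the separate, relaxed molecules of the two sides, in electronic energy at ωB97X-D/def2-TZVP//B3LYP-D3(BJ)/def2-SVP in the gas phase. In electronic energy in the gas phase, the change from B3LYP-D3(BJ)/def2-SVP to ωB97X-D/def2-TZVP//B3LYP-D3(BJ)/def2-SVP raises the barrier, counted from the separated molecules, by 6.8 kcal/mol.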